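`c1cc([C@H:9]2[CH:5]=[CH:6][O:7]2)ccn1`

O7-C9 has to break, and O7-C6, C5-C9 and C6-C5 have to change their order, in `c1cc([C@H:9]2[CH:5]=[CH:6][O:7]2)ccn1>>c1cc(/[CH:9]=[CH:5]/[CH:6]=[O:7])ccn1`. As drawn, from left to right, this step is a four-electron ring opening of a 2H-oxete.

Start with the left side, `[CH:6]1=[CH:5][C@H:9](c2ccncc2)[O:7]1`. It holds a four-membered ring of O7, C6, C5 and C9: one oxygen and three carbons. O7 is bonded to C6 and to C9 and carries nothing else. C6 and C5 share the double bond of the ring, and each of them bears one hydrogen. C9 is the saturated ring carbon. It has four single bonds: to O7, to C5, to one hydrogen and to a pyridine ring. It is also the stereocentre of the drawing. The pyridine ring is joined to C9 through the carbon opposite its ring nitrogen. Among the reacting atoms, C9 alone bears a group other than hydrogen, and that puts the pyridine ring right next to O7-C9.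

Now the right side, `[O:7]=[CH:6]/[CH:5]=[CH:9]/c1ccncc1`. It has the same atoms and an open chain in place of the four-membered ring. O7-C9 breaks, so O7 and C9 end up apart. O7-C6 rises to a double bond. C5-C9 rises to a double bond. C6-C5 drops to a single bond. Reading along the chain from the pyridine ring: C9 bears one hydrogen and the ring, C5 bears one hydrogen, and C6 bears one hydrogen and is the aldehyde carbon, with O7 as the aldehyde oxygen. Double and single bonds alternate along that chain, from the pyridine ring out to O7. The double bond between C5 and C9 is drawn trans, with the pyridine ring and C6 on opposite sides. C9 has lost its stereocentre, and the stereo information of the drawing now sits in that double bond.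

Note for later: the three bonds that change order all join atoms already bonded in the reactant, so the one real change of connectivity is the loss of O7-C9. Each hydrogen stays on its carbon, and the pyridine ring stays on C9.

At B3LYP-D3(BJ)/def2-SVP in the gas phase: electronic energies, counted from the minimum at the reactant end of the path; a bond's progress is the share made of its change in Wiberg bond order between the path's two ends. The barrier comes to 18.9 kcal/mol, the reaction energy to -32.1 kcal/mol. The saddle point has O7-C9 at 1.97 Å (bond order 0.52). There the breaking bond has come 47% of its way; in its class, 209 steps computed alike, the median is 48% and eight of ten lie between 45% and 57%: this step lies inside that span. Halved at the median of their reaction energies, -27.6 kcal/mol, these steps show a median of 48% at the saddle points of the more downhill half and of 50% in the other half: 2 points apart, the more downhill half the less far along, but step by step the tie is weak (a correlation of +0.23 between reaction energy and progress; under +0.50): in this class the two halves do not part clearly; this step is of the more downhill half. From class to class: of the 87 classes computed alike, the third whose median reaction energies are the most downhill (-107.9 kcal/mol to -31.5 kcal/mol) has its classes' saddle points at a median of 27%, the middle third 39%, the third at the uphill end (-9.5 kcal/mol to +39.7 kcal/mol) 51%; this step's class, at -27.6 kcal/mol, is of the middle third; for related steps textbooks know this direction, the more downhill the earlier the saddle point, as the Hammond postulate. A next step of this step's class has 9 points to allow for around the class's median: eight of ten or more of its steps keep within that.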